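Question: for the rearrangement `C[C-:5]=[N+:2]=[C:7](O)[CH2:8][CH3:9]>>C[C:5](=[N:2][C:7](O)=[CH2:8])[CH3:9]`, describe from the structures which bonds change, and then follow the computed path from the reactant end to the product end.

Answer. Start with the groups around the reacting atoms in `C[C-:5]=[N+:2]=[C:7](O)[CH2:8][CH3:9]`. C5 carries a formal negative charge, one methyl group and a double bond to N2. N2 carries the formal positive charge and is doubly bonded on its other side to C7. C7 bears a hydroxyl group and the ethyl group, in which C8 is the methylene carbon and C9 the terminal methyl carbon. In the product `C[C:5](=[N:2][C:7](O)=[CH2:8])[CH3:9]` no formal charges remain. C5 now holds two methyl groups, one of them C9, and keeps its double bond to N2. C8 has become a terminal methylene end.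

Reading the two drawings against each other gives the changes. C9-C8 breaks. C9-C5 forms. C7-C8 rises to a double bond, and C7-N2 drops to a single bond. The methyl carbon C9 therefore moves from one end of the chain C8, C7, N2, C5 to the other end, and the hydroxyl group stays on C7 throughout.

Three things are open. Where do C9, C8 and C5 stand at the two ends of the stretch in which the bonds change? Where on that stretch does the transition state lie? How high is the barrier?

Two conventions are needed for the answers: bond orders are Wiberg bond orders in the IAO basis, and unless something else is named, an energy here is an electronic energy at B3LYP-D3(BJ)/def2-SVP in the gas phase, and a barrier is counted from the minimum at the reactant end of the path.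

At the reactant end the thing to look at is the distance of C9 from each of its two partners, C8 and C5. In the calculation, 3% into the stretch of the path in which the bonds change, the electronic energy at B3LYP-D3(BJ)/def2-SVP in the gas phase stands at 32.2 kcal/mol above the minimum at the reactant end of the path; C9-C5 is 2.52 Å long (bond order 0.06), C9-C8 is 1.65 Å long (0.97).

Next comes the position of the saddle point. On the computed path, the transition state comes at 41% of the stretch of the path in which the bonds change. As for its character, judged by how far the bond changes have come, the transition state is central. As for the form of the profile, the path has a single stage.

For each of the two bonds at C9, the calculation marks a midpoint of its own: C9-C8 is half changed at 41% of the stretch of the path in which the bonds change, and C9-C5 is half changed at 46% of that stretch.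

The height of the saddle point is a 58.7 kcal/mol barrier in electronic energy above the minimum at the reactant end of the path at B3LYP-D3(BJ)/def2-SVP in the gas phase. A single-point energy on the same geometries yields a 60.4 kcal/mol barrier in electronic energy above the minimum at the reactant end of the path at ωB97M-V/def2-TZVP//B3LYP-D3(BJ)/def2-SVP in the gas phase.

What remains is the product end, where the same two distances from C9 are to be looked at again, along with the energy that is left. There, 97% into the stretch of the path in which the bonds change, the electronic energy at B3LYP-D3(BJ)/def2-SVP in the gas phase stands at 8.1 kcal/mol above the minimum at the reactant end of the path; C9-C5 is 1.80 Å long (bond order 0.92), C9-C8 is 2.61 Å long (0.02).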